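Look at the two molecules as drawn, `N#CC[N:4]=[N+:6]=[N-:9]` and `CC[C:5]#[C:2]C(=O)OC`. In the azide, N4 bears a cyanomethyl group, N6 is the middle nitrogen with the formal positive charge, and N9 is the free end with the formal negative charge. In the alkyne, C5 bears an ethyl group and C2 bears a methyl ester group. Which bonds must appear? N4-C5 forms and N9-C2 forms, and the product `CCc1c(C(=O)OC)nnn1CC#N` contains a ring of five atoms with the ethyl group next to the substituted nitrogen.

What would you say about the energies without a computer? The forecaster reasoned that the ester should ease the addition relative to an alkyne lacking such a group. It thought the cyanomethyl group would change the barrier only slightly. It expected a cost all the same, since the azide would have to bend and both partners would have to distort ahead of bonding. For the reaction energy, the forecaster argued that trading two pi bonds for two sigma bonds should release a great deal of energy.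

Now you need a convention: the level is ωB97M-V/def2-TZVP//B3LYP-D3(BJ)/def2-SVP in the gas phase and the energies are given in electronic energy, unless something else is named; a barrier is counted from the separated molecules. For the saddle point, whose reacting atoms form a ring of five, the calculation finds a barrier of 17.5 kcal/mol in electronic energy above the separated molecules at ωB97M-V/def2-TZVP//B3LYP-D3(BJ)/def2-SVP in the gas phase. On the height of that climb, the blind forecast of 22.0 kcal/mol for the barrier in electronic energy above the separated molecules at ωB97M-V/def2-TZVP//B3LYP-D3(BJ)/def2-SVP in the gas phase was 4.5 kcal/mol too high. For the product side you get a reaction energy in electronic energy between the separate, relaxed molecules of the two sides at ωB97M-V/def2-TZVP//B3LYP-D3(BJ)/def2-SVP in the gas phase that comes to -78.5 kcal/mol. The blind forecast of -62.0 kcal/mol for the reaction energy in electronic energy between the separate, relaxed molecules of the two sides at ωB97M-V/def2-TZVP//B3LYP-D3(BJ)/def2-SVP in the gas phase was 16.5 kcal/mol too high.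

Is that the only number you may call the barrier? Walk through the kinds of energy. To begin, going from electronic energy to electronic energy with zero-point energy at B3LYP-D3(BJ)/def2-SVP in the gas phase moves the barrier, counted from the separated molecules, by 0.6 kcal/mol, which counts as about the same. The enthalpy of activation is the difference in enthalpy between the saddle point and the reactants, thermal energy included. In this system, going from electronic energy to enthalpy at B3LYP-D3(BJ)/def2-SVP in the gas phase moves the barrier, counted from the separated molecules, by 0.3 kcal/mol, which counts as about the same. With the free energy, going from electronic energy to free energy (harmonic, 1 atm) at B3LYP-D3(BJ)/def2-SVP in the gas phase raises the barrier, counted from the separated molecules, by 13.4 kcal/mol. The same saddle point then carries a barrier of 30.8 kcal/mol in free energy (harmonic, 1 atm) above the separated molecules at ωB97M-V/def2-TZVP//B3LYP-D3(BJ)/def2-SVP in the gas phase. Treat the low modes differently and you read a barrier of 31.7 kcal/mol in free energy (low modes after Grimme, 1 atm) above the separated molecules at ωB97M-V/def2-TZVP//B3LYP-D3(BJ)/def2-SVP in the gas phase.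

What do other levels say on the same geometries? Side by side, keeping the structures of the saddle point and of the minima on both sides as B3LYP-D3(BJ)/def2-SVP gave them, the barrier in electronic energy above the separated molecules in the gas phase is 12.4 kcal/mol at B3LYP-D3(BJ)/def2-SVP, 15.9 kcal/mol at B3LYP-D3(BJ)/def2-TZVP, 20.4 kcal/mol at M06-2X/def2-TZVP, 17.5 kcal/mol at ωB97X-D/6-311+G(d,p) and 17.5 kcal/mol at ωB97M-V/def2-TZVP. Finally, change the standard state and the class can write down a barrier of 29.8 kcal/mol in free energy (low modes after Grimme, 1 M) above the separated molecules at ωB97M-V/def2-TZVP//B3LYP-D3(BJ)/def2-SVP in the gas phase.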